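Let us begin with the bonds that have to be made and broken in this step, `COC[C@@H:1](C(C)C)[C:2](=O)[N:7]=[N+:9]=[N-:3]>>COC[C@@H:1](C(C)C)[N:7]=[C:2]=O.[N:9]#[N:3]`: C1-N7 forms, C1-C2 breaks and N7-N9 breaks. So you count one new bond and two lost ones. Look at C1. It keeps its hydrogen, the isopropyl group and the methoxymethyl group, and it exchanges C2 for N7 as its fourth partner. Meanwhile C2-N7 rises to a double bond, and C2 keeps its oxygen. And N9 and N3? They leave as a molecule of nitrogen, joined by a triple bond.

As drawn, from left to right, this step is a Curtius rearrangement.

The saddle point and the minima on both sides were optimised at B3LYP-D3(BJ)/def2-SVP. Every other level here is a single point on those geometries. What is open? How high is the barrier at each level, what reaction energy goes with it, and how far do the numbers differ from level to level?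

What follows is electronic energy at B3LYP-D3(BJ)/def2-SVP in the gas phase wherever nothing else is named, with each barrier counted from the reactant at its lowest located minimum.

What does the step cost on the level of its own geometries? The calculation gives a barrier in electronic energy above the reactant at its lowest located minimum at B3LYP-D3(BJ)/def2-SVP in the gas phase that comes to 35.1 kcal/mol. Now take those geometries and change the basis set. There you find a barrier in electronic energy above the reactant at its lowest located minimum at B3LYP-D3(BJ)/def2-TZVP//B3LYP-D3(BJ)/def2-SVP in the gas phase that comes to 29.9 kcal/mol. Next, keep that basis set and change the functional. This single point yields a barrier in electronic energy above the reactant at its lowest located minimum at ωB97X-D/def2-TZVP//B3LYP-D3(BJ)/def2-SVP in the gas phase that comes to 32.8 kcal/mol.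

Now turn to the two sides of the step, taking the levels in the same order. You begin with a reaction energy in electronic energy between the separate, relaxed molecules of the two sides at B3LYP-D3(BJ)/def2-SVP in the gas phase that comes to -45.5 kcal/mol. The new basis set brings a reaction energy in electronic energy between the separate, relaxed molecules of the two sides at B3LYP-D3(BJ)/def2-TZVP//B3LYP-D3(BJ)/def2-SVP in the gas phase that comes to -50.4 kcal/mol. The new functional brings a reaction energy in electronic energy between the separate, relaxed molecules of the two sides at ωB97X-D/def2-TZVP//B3LYP-D3(BJ)/def2-SVP in the gas phase that comes to -52.1 kcal/mol.

How far, then, does each barrier stand from the one on the geometry's own level? Take the basis set change to begin with. Set against B3LYP-D3(BJ)/def2-SVP, B3LYP-D3(BJ)/def2-TZVP//B3LYP-D3(BJ)/def2-SVP lowers the barrier, counted from the reactant at its lowest located minimum, by 5.2 kcal/mol, both in electronic energy in the gas phase. Then comes the change of functional. Set against B3LYP-D3(BJ)/def2-SVP, ωB97X-D/def2-TZVP//B3LYP-D3(BJ)/def2-SVP lowers the barrier, counted from the reactant at its lowest located minimum, by 2.3 kcal/mol, both in electronic energy in the gas phase.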